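In this case the forecaster could see the two structures and the bonds that change, and it could see no number: no energy, no length, no bond order. The reaction as drawn is `C[C:2](C)=[N+:4]=[N-:3].COC(=O)C[C:8]#[CH:1]>>COC(=O)C[C:8]1=[CH:1][N:3]=[N:4][C:2]1(C)C`. As drawn, from left to right, this step is a 1,3-dipolar cycloaddition of a diazo compound to an alkyne. Partner A is `C[C:2](C)=[N+:4]=[N-:3]`, which bears C2, N3 and N4, and partner B is `[CH:1]#[C:8]CC(=O)OC`, which bears C1 and C8.

The structures can be read directly. In partner A, C2 carries two methyl groups and is double-bonded to N4, which bears a formal positive charge, while the terminal N3 bears a formal negative charge. In partner B, C1 carries a hydrogen and C8 carries a methylene that leads on to the methyl ester group. Two bonds form, C2-C8 and N3-C1, so a five-membered ring closes through C2, N4, N3, C1 and C8. C2-N4 drops to a single bond, and C8-C1 is drawn triple in partner B and double in the product. C2 ends up bonded to two methyl groups, N4 and C8.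

From these structures the forecaster built its case. The forecaster judged the alkyne to be essentially unactivated, with the ester group offering only weak inductive withdrawal across one methylene. The forecaster thought the two methyl groups on C2 would make partner A a reasonably good nucleophile. It expected the new quaternary centre at C2 and the poor electronic match to push the barrier up somewhat. The forecaster reasoned that the nucleophilic carbon end of partner A would begin bonding first. It expected C2-C8 to be the shorter forming bond at the transition state and N3-C1 to be the longer one. The forecaster argued that the step would be strongly exothermic because two sigma bonds and a ring would form. It concluded that the transition state would be early.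

Turning to the calculation, here the level is ωB97M-V/def2-TZVP//B3LYP-D3(BJ)/def2-SVP in the gas phase, energies are told in electronic energy and a barrier is measured from the separated molecules, save where something else is named. The path runs in one stage, and the saddle point on it carries a single imaginary frequency of 440i cm-1. For the cost of reshaping the two molecules, the electronic distortion energy of partner B at B3LYP-D3(BJ)/def2-SVP in the gas phase, 11.6 kcal/mol, is smaller than that of partner A, 14.9 kcal/mol. At the saddle point, the 14.9 kcal/mol of electronic energy to distort partner A, the 11.6 kcal/mol of electronic energy to distort partner B and the electronic interaction energy of -17.3 kcal/mol between them add up to the barrier of 9.2 kcal/mol in electronic energy above the separated molecules at B3LYP-D3(BJ)/def2-SVP in the gas phase. The figure that this discussion rests on is a barrier that comes to 12.7 kcal/mol above the separated molecules, in electronic energy at ωB97M-V/def2-TZVP//B3LYP-D3(BJ)/def2-SVP in the gas phase. Against that figure, the blind forecast of 16.0 kcal/mol for the barrier in electronic energy above the separated molecules at ωB97M-V/def2-TZVP//B3LYP-D3(BJ)/def2-SVP in the gas phase proved 3.3 kcal/mol too high. The step as a whole comes to a reaction energy of -61.7 kcal/mol between the separate, relaxed molecules of the two sides, in electronic energy at ωB97M-V/def2-TZVP//B3LYP-D3(BJ)/def2-SVP in the gas phase.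

The geometry of the saddle point comes next. For the new carbon-carbon contact, the optimised structure has a C2-C8 distance of 2.32 Å at the transition state. The forecast of 2.20 Å for C2-C8 proved 0.12 Å too short, which counts as a hit. The new nitrogen-carbon contact stands at an N3-C1 distance of 2.29 Å. On that bond, the forecast of 2.50 Å for N3-C1 proved 0.21 Å too long.

The remaining question concerns how the saddle point sits between the two ends of the path, and bond orders are Wiberg bond orders in the IAO basis and charges are IAO charges, at B3LYP-D3(BJ)/def2-SVP. The finished ring has a C2-C8 distance of 1.51 Å at the product end of the path and an N3-C1 distance of 1.43 Å. Turning to the bonds in the making, the bond order of C2-C8 at the transition state, 0.27, and that of N3-C1, 0.26, are about the same. In terms of progress, C2-C8 has made 27% of its change in bond order at the transition state, and N3-C1 has made 23% of its change in bond order. Of the bonds already present in the partners, the saddle point shows a bond order of 1.29 for C2-N4, a bond order of 2.57 for C8-C1 and a bond order of 2.27 for N4-N3. Across the pair in the making, the two forming bonds have made 25% of their change in bond order on average. The blind forecast that the transition state would be early holds: this is an early transition state.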